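I start with the drawing: `C[C:6](=[O:8])[SiH2:9]c1cccc(F)c1>>C[C:6][O:8][SiH2:9]c1cccc(F)c1`. C6 carries a methyl group and is double-bonded to O8. C6 is also bonded to Si9. Si9 carries two hydrogens and a benzene ring, and that ring has a fluorine meta to silicon. On the right, Si9 is bonded to O8, and C6 has the methyl carbon and O8 as its neighbours. I read the two sides against each other. Si9-O8 forms. Si9-C6 breaks. C6-O8 drops to a single bond.

As drawn, from left to right, this step is a 1,2-shift of silicon from carbon to oxygen in an acylsilane.

Before any number, I write down how a forecaster argued from the structures. The forecaster reasoned that the new silicon-oxygen bond would be stronger than the silicon-carbon bond it replaced. It expected that gain to pay only part of the price of losing the carbonyl double bond and making a carbene. The forecaster thought the lone pair on O8 would help the carbene carbon. It concluded that the step would be clearly uphill. The forecaster pictured silicon bridging C6 and O8 at the transition state. It expected silicon to tolerate that bridging well. The barrier should then lie somewhat above the reaction energy.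

Now I need real energies. The level is ωB97M-V/def2-TZVP//B3LYP-D3(BJ)/def2-SVP in the gas phase and the energies are given in electronic energy, unless something else is named; a barrier is counted from the reactant at its lowest located minimum. I begin with the bare electronic energy. The calculation finds a 28.6 kcal/mol barrier in electronic energy above the reactant at its lowest located minimum at ωB97M-V/def2-TZVP//B3LYP-D3(BJ)/def2-SVP in the gas phase. The blind forecast of 30.0 kcal/mol for the barrier in electronic energy above the reactant at its lowest located minimum at ωB97M-V/def2-TZVP//B3LYP-D3(BJ)/def2-SVP in the gas phase came out 1.4 kcal/mol too high, which counts as a hit.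

From here I walk through the kinds of energy, one at a time. With the zero-point term, the same saddle point has a 27.7 kcal/mol barrier in electronic energy with zero-point energy above the reactant at its lowest located minimum at ωB97M-V/def2-TZVP//B3LYP-D3(BJ)/def2-SVP in the gas phase. Enthalpy comes next, and I write down a 27.4 kcal/mol barrier in enthalpy above the reactant at its lowest located minimum at ωB97M-V/def2-TZVP//B3LYP-D3(BJ)/def2-SVP in the gas phase. The free energy of activation is the gap in Gibbs free energy between the transition state and the reactant, the quantity that enters a rate. Here I note a 27.9 kcal/mol barrier in free energy (harmonic, 1 M) above the reactant at its lowest located minimum at ωB97M-V/def2-TZVP//B3LYP-D3(BJ)/def2-SVP in the gas phase. Treating the low modes differently, I reach a 27.8 kcal/mol barrier in free energy (low modes after Grimme, 1 M) above the reactant at its lowest located minimum at ωB97M-V/def2-TZVP//B3LYP-D3(BJ)/def2-SVP in the gas phase.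

Next I keep the geometries and swap the method. With the saddle point and the minima on both sides kept as optimised at B3LYP-D3(BJ)/def2-SVP, the barrier in electronic energy above the reactant at its lowest located minimum in the gas phase comes to 36.5 kcal/mol at B3LYP-D3(BJ)/def2-SVP, 34.4 kcal/mol at B3LYP-D3(BJ)/6-31G(d), 31.1 kcal/mol at M06-2X/6-31G(d), 36.2 kcal/mol at PBE0-D3(BJ)/def2-SVP and 28.6 kcal/mol at ωB97M-V/def2-TZVP.

Last comes the surrounding medium. With the first solvent, going from the gas phase to the SMD (solvation model based on density) continuum model of acetonitrile at B3LYP-D3(BJ)/def2-SVP, in electronic energy, moves the barrier, counted from the reactant at its lowest located minimum, by 0.8 kcal/mol, which counts as about the same. With the second solvent, going from the gas phase to the SMD (solvation model based on density) continuum model of toluene at B3LYP-D3(BJ)/def2-SVP, in electronic energy, moves the barrier, counted from the reactant at its lowest located minimum, by 0.7 kcal/mol, which counts as about the same.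

Now I go to where the step leads. The step has a reaction energy in electronic energy between the minima at the two ends of the path at ωB97M-V/def2-TZVP//B3LYP-D3(BJ)/def2-SVP in the gas phase that comes to 27.5 kcal/mol. For the reaction energy, the blind forecast of 22.0 kcal/mol for the reaction energy in electronic energy between the separate, relaxed molecules of the two sides at ωB97M-V/def2-TZVP//B3LYP-D3(BJ)/def2-SVP in the gas phase came out 5.5 kcal/mol too low.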